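The question is how high the barrier of the step `C[N+:9](=[CH2:7])[N-:6]C(=O)C(F)(F)F.C[C:1]#[C:5]C=O>>C[N:9]1[CH2:7][C:5](C=O)=[C:1](C)[N:6]1C(=O)C(F)(F)F` stands, how long the two forming bonds are at its transition state, and where on the path that transition state lies.

Before any calculation, a forecaster could see the structures and the bonds that change, but it could see no computed number. The step drawn here, read from left to right, is a 1,3-dipolar cycloaddition of an azomethine imine to an alkyne. Partner A is `[CH2:7]=[N+:9](C)[N-:6]C(=O)C(F)(F)F`, which bears N6, C7 and N9, and partner B is `C[C:1]#[C:5]C=O`, which bears C1 and C5.

In partner A, C7 is a methylene end joined by a double bond to N9, which bears a methyl group and a formal positive charge. N6, the other end, is joined to N9, bears a formal negative charge and carries the trifluoroacetyl group. In partner B, C1 bears a methyl group, C5 bears the aldehyde group, and the two are joined by a triple bond. C7-C5 and N6-C1 are the two new bonds. C7-N9 drops to a single bond, and the triple bond C5-C1 becomes a double bond. The product holds a five-membered ring.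

For the barrier, the forecaster reasoned that the acyl group would stabilise the dipole and that the alkyne would have to bend at both ends. It thought that joining two partners in one transition state would add an entropic penalty. Each of these should make the barrier harder to climb. The forecaster mistook C7 for the nucleophilic end of the dipole, which in an azomethine imine is the end nitrogen, N6, and wrongly reasoned that the aldehyde group would make C5 the best acceptor of the dipole's electron density, when that group makes the far carbon, C1, the electrophilic one. It reasoned that the trifluoroacetyl group would withdraw strongly from N6 and make that nitrogen a reluctant partner. The forecaster expected C7-C5 at a typical partial-bond distance and N6-C1 quite long. The forecaster judged that the transition state would be central.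

In what comes next, energies are given in free energy (harmonic, 1 M) at ωB97M-V/def2-TZVP//B3LYP-D3(BJ)/def2-SVP in the gas phase and a barrier is counted from the complex of the two partners, unless something else is named. Over the whole step the calculation finds a -40.7 kcal/mol reaction energy in free energy (harmonic, 1 M) between the minima at the two ends of the path at ωB97M-V/def2-TZVP//B3LYP-D3(BJ)/def2-SVP in the gas phase. The climb to the saddle point comes out as a 21.2 kcal/mol barrier in free energy (harmonic, 1 M) above the complex of the two partners at ωB97M-V/def2-TZVP//B3LYP-D3(BJ)/def2-SVP in the gas phase. The blind forecast of 25.0 kcal/mol for the barrier in free energy (harmonic, 1 M) above the complex of the two partners at ωB97M-V/def2-TZVP//B3LYP-D3(BJ)/def2-SVP in the gas phase turned out 3.8 kcal/mol too high.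

That saddle point has a single imaginary frequency of 376i cm-1. The optimised structure places C7-C5 at 2.04 Å at the transition state. The forecast of 2.20 Å for C7-C5 turned out 0.16 Å too long. The other forming bond appears with N6-C1 at 2.59 Å. The forecast of 2.50 Å for N6-C1 turned out 0.09 Å too short, which counts as a hit. For scale, the path ends with C7-C5 at 1.51 Å at the product end of the path and N6-C1 at 1.42 Å.

Next come the electrons, and bond orders are Wiberg bond orders in the IAO basis and charges are IAO charges, at B3LYP-D3(BJ)/def2-SVP. N6 carries a charge of -0.38 e on N6 at the reactant end of the path and a charge of -0.33 e on N6 at the transition state. C7 carries a charge of -0.16 e on C7 at the reactant end of the path and a charge of -0.14 e on C7 at the transition state. The partners at the saddle point carry a net charge of -0.01 e on partner A at the transition state and a net charge of 0.01 e on partner B at the transition state.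

How far have the bonds come? The forming bonds show a bond order of 0.39 for C7-C5 at the transition state and a bond order of 0.16 for N6-C1. The old multiple bonds stand at a bond order of 1.37 for C7-N9 and a bond order of 2.33 for C5-C1. C7-C5 makes up 86% of the stretching of the two forming bonds in the imaginary mode. Along the path the bonds change in one stage. C7-C5 stands at 39% of its change in bond order at the transition state, and N6-C1 stands at 15% of its change in bond order. On average the two forming bonds stand at 27% of their change in bond order. The blind forecast that the transition state would be central does not hold: this is an early transition state.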